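`C=C/[CH:6]=[N+:3](/C)[O-:4].C[C:1](C=O)=[CH2:2]>>C=C[C@H:6]1[N:3](C)[O:4][CH2:2][C@:1]1(C)C=O`

`CC/[CH:6]=[N+:3](/C)[O-:4].C[C:1](C=O)=[CH2:2]>>CC[C@@H:6]1[N:3](C)[O:4][CH2:2][C@@:1]1(C)C=O`

The two reactions shown share their class: either one, taken from left to right as drawn, is a 1,3-dipolar cycloaddition of a nitrone to an alkene.

The vinyl member and the ethyl member have the same alkene on the left-hand side: C1 carries a methyl group and a formyl group and is doubly bonded to the methylene end C2. The other molecule on that side is in each case a nitrone, in which C6 is doubly bonded to N3, N3 bears a methyl group and a formal positive charge, and O4 is attached to N3 with a formal negative charge. The right-hand side of each reaction is one neutral molecule with a ring of five atoms: C6, N3, O4, C2 and C1, in that order. Two bonds in this ring are absent from the left-hand side: C6-C1 forms, and O4-C2 forms. C6-N3 drops to a single bond, and C1-C2 drops to a single bond; the formal charges on N3 and O4 are gone. The one changed group is the group on C6, a vinyl group in the vinyl member and an ethyl group in the ethyl member. On both sides of each reaction it sits directly on C6, an atom whose bonds change; on the right-hand side, C6 is the ring atom bonded to N3 and C1.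

Either member's reaction energy is a difference between the separate, relaxed molecules of the two sides: right-hand side less left-hand side; two reaction energies within 1.0 kcal/mol of each other are too close to call; otherwise the more negative one is named as the lower; only the level changes; the reaction energies stay electronic and in the gas phase; the four numbers rest on the structures optimised at B3LYP-D3(BJ)/def2-SVP. Taken at B3LYP/def2-SVP, the reaction energy is -8.8 kcal/mol in the vinyl member's case and -12.7 kcal/mol in the ethyl member's: the ethyl member is lower in reaction energy by 3.9 kcal/mol. For the reaction energy at B3LYP-D3(BJ)/def2-SVP the calculation returns -17.6 kcal/mol for the vinyl member and -21.2 kcal/mol for the ethyl member: the ethyl member is lower in reaction energy by 3.6 kcal/mol. The difference, the ethyl member's reaction energy less the vinyl member's, is itself a reaction energy: that of a formal exchange, the ethyl member's reaction run forwards and the vinyl member's run backwards. On going from B3LYP/def2-SVP to B3LYP-D3(BJ)/def2-SVP the reaction energy of the vinyl member shifts by -8.8 kcal/mol, the one of the ethyl member by -8.5 kcal/mol: the difference goes from -3.9 kcal/mol to -3.6 kcal/mol, a change of 0.3 kcal/mol. The count for this class covers 542 pairs built from 654 reactions: a pair's difference changes by a median of 0.6 kcal/mol, against 7.2 kcal/mol for a reaction energy alone, both as sizes; in eight pairs out of ten the change is 1.2 kcal/mol or less; 382 pairs can be ranked at B3LYP/def2-SVP, and at B3LYP-D3(BJ)/def2-SVP the ranking is unchanged in 344, reversed in 2 and lost, as too close, in 36; this pair is one of the pairs counted for the class. For a pair of the class that was not counted, no correction is applied: the difference at B3LYP/def2-SVP is taken over at B3LYP-D3(BJ)/def2-SVP, and eight times out of ten that misses by 1.2 kcal/mol or less; in 344 of the 382 ranked pairs the lower member stays the same; one reaction energy alone shifts by 7.2 kcal/mol in the median, at least double the 0.6 kcal/mol of a difference; the counts compare one setting with the other and give no verdict on either level. In this pair the difference changes by 0.3 kcal/mol, within the rule's 1.2 kcal/mol; the ethyl member stays the lower member, at B3LYP/def2-SVP and at B3LYP-D3(BJ)/def2-SVP.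

How often such an estimate holds was counted on some computed cases of the class; for further cases it may hold less often.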